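Exam question: follow the reaction `O=c1o[cH:8][cH:4][cH:2][cH:9]1.CC(=O)/[CH:7]=[CH:1]/Cl>>CC(=O)[C@@H:7]1[C@@H:8]2OC(=O)[C@@H:9]([CH:2]=[CH:4]2)[C@H:1]1Cl` along its path from the reactant end to the product end, and state where the transition state lies and how the new bonds develop.

At the reactant end, before any bond has started to change, two separate molecules are present. The one is a six-membered ring of five carbons and one oxygen, with a carbonyl group on one of the ring carbons. Its ring atoms read, in order, the carbonyl carbon, the ring oxygen, C8, C4, C2 and C9. As drawn, C4-C8 and C9-C2 are double bonds, and C2-C4 is a single bond. The other molecule is an alkene with the double bond C1-C7. C7 bears a carbonyl group with a methyl group on it, and C1 bears a chlorine atom.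

The step drawn here, read from left to right, is a Diels-Alder reaction of a 2-pyrone with an alkene.

The two sides of the drawing name the bonds that change. Two bonds form, C9-C1 and C8-C7. C1-C7 drops to a single bond, C4-C8 and C9-C2 each drop to a single bond, and C2-C4 rises to a double bond. Every atom of the two molecules reappears in the product. There, C8 and C9 are bridgeheads joined by three bridges: C4 with C2, C7 with C1, and the ring oxygen with the carbonyl carbon. The chlorine remains on C1, and the carbonyl group with its methyl group remains on C7.

For the numbers that come, unless something else is named, an energy here is an electronic energy at B3LYP-D3(BJ)/def2-SVP in the gas phase, and a barrier is counted from the complex of the two partners. Further, by bond order is meant the Wiberg bond order in the IAO basis, by charge the IAO charge.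

Take C9-C1 and C8-C7 on the climb: 24% of the way along the stretch of the path in which the bonds change the electronic energy at B3LYP-D3(BJ)/def2-SVP in the gas phase lies 19.8 kcal/mol above the complex of the two partners; C9-C1 measures 2.46 Å (bond order 0.13), C8-C7 measures 2.41 Å (0.14).

Where does the transition state lie? 49% of the stretch of the path in which the bonds change lies before the transition state. And how far have the bond changes come there? Judged by how far the bond changes have come at the transition state, 42% on average (under 40% early, over 60% late), the transition state is central; the per cent of the stretch says where it lies on the way, which is another measure.

How high is the transition state? The calculation places it at a barrier of 26.7 kcal/mol at B3LYP-D3(BJ)/def2-SVP in the gas phase, in electronic energy, above the complex of the two partners. Beside it stands a barrier of 28.3 kcal/mol at ωB97M-V/def2-TZVP//B3LYP-D3(BJ)/def2-SVP in the gas phase, in electronic energy, above the complex of the two partners.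

Do C9-C1 and C8-C7 change together, or one after the other? Along the path C8-C7 and C9-C1 change together. The path has a single stage.

On the descent, take C9-C1 and C8-C7 again: 99% of the way along the stretch of the path in which the bonds change the electronic energy at B3LYP-D3(BJ)/def2-SVP in the gas phase lies 5.9 kcal/mol below the complex of the two partners; C9-C1 measures 1.66 Å (bond order 0.91), C8-C7 measures 1.63 Å (0.91). At 99% of that stretch the path is not yet at its end: the energy there lies 6.3 kcal/mol above the minimum at the product end of the path. The calculation gives a -12.2 kcal/mol reaction energy at B3LYP-D3(BJ)/def2-SVP in the gas phase, in electronic energy, between the minima at the two ends of the path. B3LYP-D3(BJ)/def2-SVP puts this step's reaction energy too high: on the same geometries ωB97M-V/def2-TZVP gives -19.6 kcal/mol.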